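Start with what the forecaster could see, and what it could not. It had the reactant `COC/[CH:4]=[CH:3]\[O:2][CH2:8]/[CH:1]=[CH:9]/C` and the product `COC[C@@H:4]([C@H:9](C)[CH:1]=[CH2:8])[CH:3]=[O:2]`, the bonds that change, and the boat shape asked for. It had no energy, no length and no bond order from the calculation.

Read the structures yourself. O2 joins C3 and C8. C3 is doubly bonded to C4, which carries the methoxymethyl group. C8 is attached to C1, and C1 is doubly bonded to C9, which carries a methyl group. In the product C4-C9 is a new bond and O2-C8 is lost. C3-O2 rises to a double bond, and C8-C1 rises to a double bond. C4-C3 drops to a single bond, and C1-C9 drops to a single bond. The reacting atoms make a ring of six atoms at the transition state, in the boat shape.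

What did the forecaster make of this? The forecaster reasoned that the two substituents would change the barrier only slightly. It reasoned that the methyl group on C9 should bring the barrier down a little. The forecaster thought that the eclipsed fragments of the boat would add torsional cost, so it expected this path to lie above a chair path. From these points it guessed its barrier. For the lengths, the forecaster expected the breaking of the carbon-oxygen bond to run somewhat ahead of the making of the carbon-carbon bond, and it guessed the two distances on that reasoning. The forecaster judged that the boat would push the transition state toward neither side, so it expected a central one.

Now to the optimised saddle point. Is it a true one? It has a single imaginary frequency of 371i cm-1. How long is the new bond there? The structure shows a C4-C9 distance of 2.48 Å at the transition state, against a C4-C9 distance of 1.56 Å at the product end of the path. The blind forecast of 2.25 Å for C4-C9 at the transition state came out 0.23 Å too short. And the bond that goes? Here you find an O2-C8 distance of 2.03 Å, set beside an O2-C8 distance of 1.42 Å at the reactant end of the path. On this distance, the blind forecast of 1.95 Å for O2-C8 at the transition state came out 0.08 Å too short, which counts as a hit.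

Next you want to know how far each bond has come, and that needs a convention: bond orders are Wiberg bond orders in the IAO basis and charges are IAO charges, at B3LYP-D3(BJ)/def2-SVP. With it, C4-C9 stands at 27% of its change in bond order at the transition state, while O2-C8 stands at 63% of its change in bond order. Averaged, the two forming and breaking bonds have made 45% of their change in bond order on average. As to where the saddle point stands on the path, the blind forecast that the transition state would be central holds: the transition state is central.

How high is the climb? One more convention before you hear it: unless something else is named, an energy here is an electronic energy at PBE0-D3(BJ)/def2-SVP on geometries from B3LYP-D3(BJ)/def2-SVP in the gas phase, and a barrier is counted from the reactant at its lowest located minimum. The calculation gives a 32.4 kcal/mol barrier in electronic energy above the reactant at its lowest located minimum at PBE0-D3(BJ)/def2-SVP//B3LYP-D3(BJ)/def2-SVP in the gas phase. For the height, the blind forecast of 31.0 kcal/mol for the barrier in electronic energy above the reactant at its lowest located minimum at PBE0-D3(BJ)/def2-SVP//B3LYP-D3(BJ)/def2-SVP in the gas phase came out 1.4 kcal/mol too low, which counts as a hit.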